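`CN(C)C(=O)[C@@H:9](C)[C:7](=O)[N:6]=[N+:2]=[N-:3]`

Three bonds need attention on this drawing, C9-N6, C9-C7 and N6-N2: `CN(C)C(=O)[C@@H:9](C)[C:7](=O)[N:6]=[N+:2]=[N-:3]>>CN(C)C(=O)[C@@H:9](C)[N:6]=[C:7]=O.[N:2]#[N:3]`. The step drawn here, read from left to right, is a Curtius rearrangement.

On the left stands one molecule, an acyl azide. C7 is its carbonyl carbon, double-bonded to oxygen and single-bonded to N6. N6 opens the azide chain of N6, N2 and N3, with a formal plus charge on N2 and a formal minus charge on N3. C9, the carbon next to that carbonyl, is a stereocentre; besides C7 it carries one hydrogen, a methyl group and the carbonyl carbon of a dimethylamide group.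

On the right stand two molecules. One is an isocyanate, in which N6 is bonded to C9 and to C7, and C7 has a double bond to its oxygen. The other is molecular nitrogen, made of N2 and N3, with a triple bond between them and no formal charges.

C9-N6 is the new bond. C9-C7 is lost, and N6-N2 is lost as well. C9 passes from C7 to N6. C7-N6 rises to a double bond.

All energies are electronic energies in the gas phase; a reaction energy is the difference between the separate, relaxed molecules of the two sides; one set of geometries, optimised at B3LYP-D3(BJ)/def2-SVP, serves both levels. This step's reaction energy reads -48.5 kcal/mol at B3LYP/def2-SVP and -45.1 kcal/mol at B3LYP-D3(BJ)/def2-SVP: the reaction energy shifts by +3.4 kcal/mol. For this class (224 counted steps), the median shift is +3.2 kcal/mol and eight of ten fall between +2.4 kcal/mol and +3.8 kcal/mol; among those counted, this step lies inside that span. For a further step in this class, add 3.2 kcal/mol to its reaction energy at B3LYP/def2-SVP to estimate the one at B3LYP-D3(BJ)/def2-SVP, allowing 0.8 kcal/mol, as far as that span reaches from the median; what the margin covers is the shift's spread among the counted steps, not the error of either level. This step by the rule: -48.5 kcal/mol plus 3.2 kcal/mol comes to -45.3 kcal/mol, against -45.1 kcal/mol at B3LYP-D3(BJ)/def2-SVP, 0.2 kcal/mol away, inside the margin. On the same geometries the more reliable ωB97M-V/def2-TZVP gives this step a reaction energy of -54.5 kcal/mol.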